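`CC(=O)c1ccc([C@@H:1]2[CH2:5][C:7](=O)[O:4]2)cc1`

Which bonds have to break in this step, and which have to gain order? Take C1-C5 and O4-C7 as the two that break, and read them off the drawing with me: `CC(=O)c1ccc([C@@H:1]2[CH2:5][C:7](=O)[O:4]2)cc1>>CC(=O)c1ccc([CH:1]=[O:4])cc1.O=[C:7]=[CH2:5]`. As drawn, from left to right, this step is a [2+2] cycloreversion of a beta-lactone to a ketene and a carbonyl compound.

On the left you have a single molecule with a four-membered lactone ring. C5 is a methylene carbon, C7 is a carbonyl carbon whose own oxygen lies outside the ring, and O4 is the ring oxygen between C7 and C1. What sits on C1? It carries one hydrogen and a benzene ring, and that benzene ring has an acetyl group para to C1. C1 is a stereocentre on the left, and on the right it is one no longer.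

What do you have on the right? Two molecules. C1-C5 and O4-C7 share no atom, so breaking both cuts the ring into two fragments. One product is an aldehyde, para-acetylbenzaldehyde: C1-O4 rises to a double bond, and C1 is now the aldehyde carbon. The other product is the parent ketene: C5-C7 rises to a double bond, so C7 has double bonds to C5 and to its own oxygen. Does any bond form between atoms that were apart on the left? None does.

In this class one molecule becomes two; the level is B3LYP-D3(BJ)/def2-SVP in the gas phase, for geometries and harmonic frequencies too; each reaction energy is the difference between the separate, relaxed molecules of the two sides: what the product side has, less what the reactant side has. A correction of -5.2 kcal/mol leads from this step's reaction energy of 27.1 kcal/mol in electronic energy to 21.9 kcal/mol with zero-point energy. Splitting one molecule into two turns some vibrations into free motion; each vibration holds zero-point energy even at absolute zero, and the product side carries less of that energy. Leaving the class aside and counting all 8,144 computed steps in which one molecule becomes two, none larger than 24 non-hydrogen atoms, the corrections have their median at -3.8 kcal/mol; -5.0 kcal/mol to -2.4 kcal/mol holds four in five; without a class to go by, the estimate is the electronic reaction energy less 3.8 kcal/mol, give or take 1.4 kcal/mol. Narrowed to this class (167 counted steps) the median correction is -5.1 kcal/mol and four in five fall between -5.8 kcal/mol and -4.6 kcal/mol; the step told here stands inside that range. For a further step of the class: take 5.1 kcal/mol off its electronic reaction energy to obtain the one with zero-point energy; margin 0.7 kcal/mol, as far as that range reaches from the median; neither margin says how accurate a reaction energy is at this level: each measures the spread of the correction. Worked on this step, the rule by the count of molecules gives 23.3 kcal/mol; computed: 21.9 kcal/mol; 1.4 kcal/mol apart, inside the count's margin of 1.4 kcal/mol. With the class's median instead, 27.1 kcal/mol less 5.1 kcal/mol makes 22.0 kcal/mol, 0.1 kcal/mol away from the computed 21.9 kcal/mol, inside the class's margin of 0.7 kcal/mol; here the class's rule comes nearer.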